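The question is which bonds change between the labelled atoms in `C=C[C:2]#[N+:7][O-:4].C[C:6](c1ncco1)=[O:9]>>C=C[C:2]1=[N:7][O:4][C@@:6](C)(c2ncco2)[O:9]1`, and what correction and what margin belong to the barrier of this step.

On the left, `C=C[C:2]#[N+:7][O-:4]` carries a vinyl group on C2, and C2 is joined by a triple bond to N7, which bears a formal positive charge; N7 also holds O4, which bears a formal negative charge. The partner `C[C:6](=[O:9])c1ncco1` is a ketone: its carbonyl carbon C6 bears a methyl group and an oxazole ring, attached through the ring carbon that stands between the ring nitrogen and the ring oxygen, and C6 is double-bonded to O9.

As drawn, from left to right, this step is a 1,3-dipolar cycloaddition of a nitrile oxide to a carbonyl group.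

The ends of the nitrile oxide are C2 and O4, and the carbonyl group offers C6 and O9. Two bonds form: C2-O9 joins the nitrile carbon to the carbonyl oxygen, and O4-C6 joins the oxide oxygen to the carbonyl carbon. C2-N7 drops from a triple to a double bond, and O9-C6 drops to a single bond. As drawn, no bond breaks, every atom of both molecules stays in the one product, and the vinyl group and the oxazole ring are drawn alike on both sides.

What is new in `C=C[C:2]1=[N:7][O:4][C@@:6](C)(c2ncco2)[O:9]1` is a ring that runs through C2, N7, O4, C6 and O9, with the formal charges gone. C2 now bears the vinyl group, O9 and a double bond to N7, while C6 bears the methyl group, the oxazole ring, O4 and O9, and is drawn as a stereocentre.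

B3LYP-D3(BJ)/def2-SVP, gas phase, for energies, geometries and harmonic frequencies alike; in this class two molecules meet at the saddle point, and both barriers count from the separated molecules.

Zero-point energy is what a molecule's vibrations keep at absolute zero; a barrier takes in its change from starting point to saddle point.

A correction of +0.8 kcal/mol leads from 8.1 kcal/mol in electronic energy to 8.9 kcal/mol with zero-point energy.

In the 47 reactions counted for this class the median correction is +1.0 kcal/mol, four in five from +0.7 kcal/mol to +1.7 kcal/mol.

A margin of 0.7 kcal/mol around the electronic barrier plus 1.0 kcal/mol took in at least four in five of these reactions: keep it for a further reaction.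

8.1 kcal/mol plus 1.0 kcal/mol makes 9.1 kcal/mol; computed: 8.9 kcal/mol; the gap, 0.2 kcal/mol, lies inside the margin.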